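In `C[C@@H](NC(=O)N(C[CH:9]=[CH2:6])c1cc(Cl)c(Cl)c[c:2]1)c1ccccc1>>C[C@@H](NC(=O)N1C[C@@H:9]([CH2:6])[c:2]2cc(Cl)c(Cl)cc21)c1ccccc1`, how far apart do C9 and C2 stand at the saddle point, and how high is the barrier to joining them?

The drawing shows a five-membered ring closure by an aryl radical on an allyl group.

The answer begins with the drawn reactant. C2 is the ring carbon that carries the unpaired electron, and it sits next to the ring carbon bearing the nitrogen. That nitrogen carries the allyl group, whose methylene links it to C9, and C9 is double-bonded to the terminal carbon C6. The same nitrogen also bears a carbonyl group, and beyond the carbonyl stands a second nitrogen with a phenylethyl group. The two chlorines sit on the aromatic ring, on neither C2 nor its neighbours.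

In the product, C9-C2 forms. C6-C9 falls to a single bond, and C6 remains as a methylene radical. The new ring holds C2, C9, the allyl methylene, the nitrogen and the ring carbon bearing that nitrogen.

Two questions arise. How far apart are C9 and C2 at the transition state, and how far has C6-C9 moved from its length in the reactant?

The calculation gives C9-C2 of length 2.31 Å at the saddle, with C6-C9 of length 1.34 Å in the transition structure. For comparison, the other two structures show a C6-C9 length of 1.33 Å at the path's reactant end. Then come C9-C2 measuring 1.51 Å at the path's end and C6-C9 measuring 1.48 Å at the path's product end.

What remains is the energy: how high is the barrier, and where does the step finish?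

OrbMol v2 (a neural network potential) yielded the energies and coordinates. For the energies, barriers start from the starting minimum, as gas-phase free energy (298 K, 1 atm, low modes treated after Grimme). The ring closure comes with a 3.1 kcal/mol barrier. The step as a whole comes out at a -34.1 kcal/mol reaction energy, from the first minimum to the last. The path was followed from one initial conformer. The potential approximates ωB97M-V/def2-TZVPD.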